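`C[C:3](C)(/[CH:7]=[CH:8]/c1ccccc1Cl)[O:1][C:9]#[N:4]`

N4-C8 has to form and O1-C3 has to break in the step `C[C:3](C)(/[CH:7]=[CH:8]/c1ccccc1Cl)[O:1][C:9]#[N:4]>>C[C:3](C)=[CH:7][C@@H:8](c1ccccc1Cl)[N:4]=[C:9]=[O:1]`.

What else changes along the chain of atoms between those two bonds? In the reactant, O1 links C3 to C9, and C9 carries N4 through a triple bond. C3 bears two methyl groups and C7, and C7 is joined by a double bond to C8, which carries the ortho-chlorophenyl group. In the drawn product, C3-C7 rises to a double bond and C7-C8 drops to a single bond. N4-C9 drops to a double bond, and C9-O1 rises to a double bond. As drawn, from left to right, this step is a [3,3]-sigmatropic rearrangement of an allylic cyanate or thiocyanate to an isocyanate or isothiocyanate. At the saddle point the reacting atoms form a ring of six atoms.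

How high is that saddle point above the reactant, and where does the product lie? The saddle point and the minima on both sides were optimised at B3LYP-D3(BJ)/def2-SVP, and every other level in this account is a single point on those geometries. Energies are given in electronic energy at B3LYP-D3(BJ)/def2-SVP in the gas phase and a barrier is counted from the reactant at its lowest located minimum, unless something else is named. For the climb, the calculation gives a barrier of 9.5 kcal/mol above the reactant at its lowest located minimum, in electronic energy at B3LYP-D3(BJ)/def2-SVP in the gas phase. The two ends of the step are separated by a -25.7 kcal/mol reaction energy between the reactant and the product, each at its lowest located minimum, in electronic energy at B3LYP-D3(BJ)/def2-SVP in the gas phase.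

Which numbers belong to B3LYP-D3(BJ)/6-31G(d), where the basis set is the one thing changed? On the same geometries the calculation yields a barrier of 9.4 kcal/mol above the reactant at its lowest located minimum, in electronic energy at B3LYP-D3(BJ)/6-31G(d)//B3LYP-D3(BJ)/def2-SVP in the gas phase. For the two ends it yields a -22.5 kcal/mol reaction energy between the reactant and the product, each at its lowest located minimum, in electronic energy at B3LYP-D3(BJ)/6-31G(d)//B3LYP-D3(BJ)/def2-SVP in the gas phase. Going from B3LYP-D3(BJ)/def2-SVP to B3LYP-D3(BJ)/6-31G(d)//B3LYP-D3(BJ)/def2-SVP, in electronic energy in the gas phase, moves the barrier, counted from the reactant at its lowest located minimum, by 0.1 kcal/mol: the two values count as about the same.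

What happens when functional and basis set are both changed, as at PBE0-D3(BJ)/def2-TZVP? On those geometries the calculation returns a barrier of 11.5 kcal/mol above the reactant at its lowest located minimum, in electronic energy at PBE0-D3(BJ)/def2-TZVP//B3LYP-D3(BJ)/def2-SVP in the gas phase. Reactant and product stand apart by a -25.4 kcal/mol reaction energy between the reactant and the product, each at its lowest located minimum, in electronic energy at PBE0-D3(BJ)/def2-TZVP//B3LYP-D3(BJ)/def2-SVP in the gas phase. Going from B3LYP-D3(BJ)/def2-SVP to PBE0-D3(BJ)/def2-TZVP//B3LYP-D3(BJ)/def2-SVP, in electronic energy in the gas phase, raises the barrier, counted from the reactant at its lowest located minimum, by 2.0 kcal/mol.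

And at M06-2X/def2-TZVP? Here the calculation arrives at a barrier of 18.2 kcal/mol above the reactant at its lowest located minimum, in electronic energy at M06-2X/def2-TZVP//B3LYP-D3(BJ)/def2-SVP in the gas phase. The two ends of the step now show a -20.4 kcal/mol reaction energy between the reactant and the product, each at its lowest located minimum, in electronic energy at M06-2X/def2-TZVP//B3LYP-D3(BJ)/def2-SVP in the gas phase. Going from B3LYP-D3(BJ)/def2-SVP to M06-2X/def2-TZVP//B3LYP-D3(BJ)/def2-SVP, in electronic energy in the gas phase, raises the barrier, counted from the reactant at its lowest located minimum, by 8.7 kcal/mol.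

Which numbers belong to ωB97X-D/def2-SVP, where the basis set of the geometry stays and the functional is another? The climb comes to a barrier of 17.2 kcal/mol above the reactant at its lowest located minimum, in electronic energy at ωB97X-D/def2-SVP//B3LYP-D3(BJ)/def2-SVP in the gas phase. The ends of the step are set apart by a -27.1 kcal/mol reaction energy between the reactant and the product, each at its lowest located minimum, in electronic energy at ωB97X-D/def2-SVP//B3LYP-D3(BJ)/def2-SVP in the gas phase. Going from B3LYP-D3(BJ)/def2-SVP to ωB97X-D/def2-SVP//B3LYP-D3(BJ)/def2-SVP, in electronic energy in the gas phase, raises the barrier, counted from the reactant at its lowest located minimum, by 7.7 kcal/mol.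

One level remains, ωB97M-V/def2-TZVP: what does it give? For the climb there is a barrier of 15.8 kcal/mol above the reactant at its lowest located minimum, in electronic energy at ωB97M-V/def2-TZVP//B3LYP-D3(BJ)/def2-SVP in the gas phase. For the two ends there is a -21.8 kcal/mol reaction energy between the reactant and the product, each at its lowest located minimum, in electronic energy at ωB97M-V/def2-TZVP//B3LYP-D3(BJ)/def2-SVP in the gas phase. Going from B3LYP-D3(BJ)/def2-SVP to ωB97M-V/def2-TZVP//B3LYP-D3(BJ)/def2-SVP, in electronic energy in the gas phase, raises the barrier, counted from the reactant at its lowest located minimum, by 6.3 kcal/mol.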